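The fluoro member: `F[C:4]F.F[C:6]1=[CH:5]CCCC1>>F[C:4]1(F)[C@:6]2(F)CCCC[C@H:5]12`. The trifluoromethyl member: `F[C:4]F.FC(F)(F)[C:6]1=[CH:5]CCCC1>>FC(F)(F)[C@:6]12CCCC[C@H:5]1[C:4]2(F)F`. The two reactions shown share their class: either one, taken from left to right as drawn, is an addition of a singlet carbene to an alkene (cyclopropanation).

One change between the two: the fluorine on C6 in the fluoro member is a trifluoromethyl group in the trifluoromethyl member, joined to C6 through its own carbon. Left-hand side of each reaction: two separate molecules. One is the carbene, a carbon with two fluorines on it and nothing else. The other is a six-membered carbon ring with one double bond, and the varied group stands on one end of that double bond. In labels, the carbene carbon is C4 and the double bond is C6-C5. Right-hand side of each reaction: one molecule, a three-membered ring fused to the six-membered ring along a shared edge. Two bonds form in both members: C4-C6 and C4-C5. C6-C5 drops to a single bond and is the shared edge. No bond breaks. The changed group sits directly on C6, an atom whose bonds change, on both sides of each reaction. On the left, C6 is a double-bond carbon; on the right, it is a ring-fusion carbon bonded to C4, C5 and the group.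

Lower means more negative or less positive, and a lower member is named only where the two differ by more than 1.0 kcal/mol; reactants and products keep the structures optimised at B3LYP-D3(BJ)/def2-SVP, at whichever level their energy is computed; right-hand side less left-hand side, taken between the separate, relaxed molecules of the two sides: that is either member's reaction energy; only the level changes; the reaction energies stay electronic and in the gas phase. At M06-2X/def2-TZVP the reaction energy of the fluoro member is -45.3 kcal/mol and that of the trifluoromethyl member -49.2 kcal/mol, so that the trifluoromethyl member lies 3.9 kcal/mol lower. The reaction energies at ωB97M-V/def2-TZVP are -42.5 kcal/mol (the fluoro member) and -46.2 kcal/mol (the trifluoromethyl member); the two differ by 3.7 kcal/mol, with the trifluoromethyl member the lower. The difference, the trifluoromethyl member's reaction energy less the fluoro member's, is itself a reaction energy: that of a formal exchange, the trifluoromethyl member's reaction run forwards and the fluoro member's run backwards. The fluoro member's reaction energy shifts by +2.8 kcal/mol between M06-2X/def2-TZVP and ωB97M-V/def2-TZVP; the trifluoromethyl member's shifts by +3.0 kcal/mol; that takes the difference from -3.9 kcal/mol to -3.7 kcal/mol: a change of 0.2 kcal/mol. The count for this class covers 106 pairs built from 78 reactions: the median shift of a reaction energy is 2.7 kcal/mol in size, the median change of a difference 0.2 kcal/mol; eight in ten differences change by 0.5 kcal/mol or less; of 64 pairs with a lower member at M06-2X/def2-TZVP, that member is still the lower at ωB97M-V/def2-TZVP in 57, the other one in none, and the call is too close in 7; this pair was itself counted. On a further pair from this class, carry the difference at M06-2X/def2-TZVP over unchanged; eight times out of ten the difference at ωB97M-V/def2-TZVP lies within 0.5 kcal/mol of that; the lower member stays the lower in 57 of 64 pairs that can be ranked; for a single reaction energy the median shift is 2.7 kcal/mol, two times the difference's 0.2 kcal/mol or more; agreement between the two settings is counted; the accuracy of either level is a separate matter. In this pair the difference changes by 0.2 kcal/mol, within the rule's 0.5 kcal/mol; the trifluoromethyl member stays the lower member, at M06-2X/def2-TZVP and at ωB97M-V/def2-TZVP.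

How often such an estimate holds was counted on some computed cases of the class; for further cases it may hold less often.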